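`Cc1ccc(/[N:4]=[CH:7]/[CH:5]=[N+:1]=[N-:9])cc1`

What bonds are made and lost between the two molecules drawn in this step? A para-methylphenyl group sits on N4, the imine nitrogen of `Cc1ccc(/[N:4]=[CH:7]/[CH:5]=[N+:1]=[N-:9])cc1`, and N4-C7 is a double bond. C7 carries one hydrogen and is joined to C5, which carries one hydrogen and the diazo group. In that group, N1 bears the formal positive charge and the terminal N9 the formal negative charge. On the right stands `Cc1ccc(-[n:4]2[cH:7][cH:5][n:1][n:9]2)cc1`, a neutral molecule. The step drawn here, read from left to right, is a ring closure of an alpha-diazoimine to a 1,2,3-triazole. N4-N9 is the new bond on the product side, and it joins the imine nitrogen to the terminal nitrogen of the diazo group. No bond between two atoms is gone. The product holds a five-membered ring of three nitrogens and two carbons. Written with localised bonds, N4-C7 and C5-N1 drop to single bonds and C7-C5 rises to a double bond. N4 now carries the para-methylphenyl group, C7 and N9, and the formal charges on N1 and N9 are gone. Each reaction energy is taken between the minima at the two ends of the path; both levels are run on one set of geometries, from B3LYP-D3(BJ)/def2-SVP; the energies are electronic, in the gas phase. This step's reaction energy is -17.6 kcal/mol at B3LYP/def2-SVP and -18.8 kcal/mol at B3LYP-D3(BJ)/def2-SVP; the shift is -1.2 kcal/mol. Among the 38 steps counted for this class, the shift has its median at -0.9 kcal/mol; -1.2 kcal/mol to -0.9 kcal/mol holds eight of ten; among those counted, this step lies at the lower end of that span. For a further step in this class, its reaction energy at B3LYP/def2-SVP less 0.9 kcal/mol stands for the one at B3LYP-D3(BJ)/def2-SVP, usually to within 0.3 kcal/mol (how far that span reaches from its median); the margin is on the shift between the two levels alone, not on how accurate either level is. Worked on this step, -17.6 kcal/mol less 0.9 kcal/mol makes -18.5 kcal/mol, against -18.8 kcal/mol at B3LYP-D3(BJ)/def2-SVP; the two values lie 0.3 kcal/mol apart, inside the margin.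

How often such an estimate holds was counted on some computed cases of the class; for further cases it may hold less often.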